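`[CH:6]#[N+:4][O-:7].C[C:2](c1ncco1)=[O:5]>>C[C@:2]1(c2ncco2)[O:7][N:4]=[CH:6][O:5]1`

`C[C:6]#[N+:4][O-:7].C[C:2](c1ncco1)=[O:5]>>C[C:6]1=[N:4][O:7][C@@:2](C)(c2ncco2)[O:5]1`

Each of the two reactions drawn here, read from left to right, is a 1,3-dipolar cycloaddition of a nitrile oxide to a carbonyl group.

One change between the two: the group on C6, a hydrogen atom in the hydrogen member, a methyl group in the methyl member. Note for later: that group sits directly on C6, a reacting atom. The nitrile oxide is a three-atom chain, C6 triple-bonded to N4 and N4 singly bonded to O7, with the formal plus charge on N4 and the formal minus charge on O7. The partner is the same ketone in both members: carbonyl carbon C2, double-bonded to O5, carries a methyl group and an oxazole ring, attached through the ring carbon between the ring nitrogen and the ring oxygen. Two bonds form in each member, C6-O5 and O7-C2. No bond breaks as drawn, but O5-C2 drops to a single bond and C6-N4 drops to a double bond. Each product is a five-membered ring running C2, O7, N4, C6, O5, with the double bond between N4 and C6. C2 now holds both ring oxygens, its methyl group and the oxazole ring, and C6 keeps the varied group.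

A barrier means, for both members, the height above the separated molecules; a gap is called only where it is larger than 1.0 kcal/mol; each structure is the one optimised in the gas phase, and the solvent model is laid on it by a single point; the kind of energy and the level stay the same throughout: electronic energy, at B3LYP-D3(BJ)/def2-SVP.

For the hydrogen member the barrier in the gas phase is 12.6 kcal/mol, for the methyl member it is 8.8 kcal/mol, a gap of 3.8 kcal/mol with the methyl member as the lower.

The hydrogen member's barrier stands at 15.4 kcal/mol and the methyl member's at 11.9 kcal/mol in a conductor-like polarizable continuum model of acetonitrile; between the two lies a gap of 3.5 kcal/mol, the methyl member being the lower.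

With the change of medium the hydrogen member's barrier moves by +2.8 kcal/mol and the methyl member's by +3.1 kcal/mol; taken as the methyl member's barrier less the hydrogen member's, the gap is -3.8 kcal/mol in the gas phase and -3.5 kcal/mol in the conductor-like model of acetonitrile, a move of 0.3 kcal/mol.

Over 38 counted pairs, made of 39 reactions of this class, 2.7 kcal/mol is the median size of a barrier's move and 0.3 kcal/mol that of a gap's; eight of ten gaps move by 0.5 kcal/mol or less; the order that is called in the gas phase, in 33 pairs, stands in the conductor-like model of acetonitrile in 32, is turned round in none and is too close to call in 1; this pair is one of those counted.

If a further pair of this class is in question, the gap in the gas phase stands for the gap in the conductor-like model of acetonitrile, give or take 0.5 kcal/mol in eight cases of ten; against a gap's 0.3 kcal/mol, a barrier's own median move is 2.7 kcal/mol: twice as much or more; these numbers leave aside how near the continuum model comes to the truth.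

Here the gap moves by 0.3 kcal/mol and so lies within the 0.5 kcal/mol that eight of ten keep; the methyl member has the lower barrier in the gas phase and in the conductor-like model of acetonitrile alike: the order holds.

How often such an estimate holds was counted on some computed cases of the class; for further cases it may hold less often.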